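The two reactants are `[H]/N=[C:4](/C)[OH:2]` and `N[CH:7]=[CH2:6]`, and the single product is `[H]/N=[C:4](/C)[CH2:6][CH:7](N)[OH:2]`. In the first reactant C4 carries a methyl group, a doubly bonded imine nitrogen and the hydroxyl oxygen O2. In the second reactant C7 bears an amino group and is doubly bonded to the methylene carbon C6. Set beside the product, these drawings fix the bookkeeping. C4-C6 forms. O2-C7 forms. C4-O2 breaks. C7-C6 drops to a single bond. The four reacting atoms make up a ring of four at the transition state, and the hydroxyl group is handed over whole from one carbon to another.

What might one anticipate from the drawings alone? The forecaster reasoned that the amino group would make C6 the nucleophilic end of the alkene. It reasoned that the same group could steady positive charge building up at C7, so that C7 could accept the departing oxygen. To the forecaster C4 was an electrophilic centre, and the forecaster thought that the imine nitrogen could take up the electron push as the bond to oxygen loosens. The forecaster judged the carbon-carbon contact to be the initiating event, so it expected that bond to be the more developed of the two new ones. It expected the oxygen contact to be the shorter distance all the same, and it argued that bonds to oxygen are shorter than carbon-carbon bonds at equal bond order. For the barrier, the forecaster argued that three bonding changes within a four-membered ring would suffer from poor orbital overlap. It expected a high value, moderated by the polarised character that the two nitrogen groups would permit.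

The geometry of the saddle point comes next. The calculation gives 1.65 Å for C4-C6 and 2.16 Å for O2-C7 and 1.73 Å for C4-O2 at the transition state. On the carbon-carbon distance, the forecast of 2.15 Å for C4-C6 came out 0.50 Å too long. On the oxygen contact, the forecast of 2.05 Å for O2-C7 came out 0.11 Å too short, which counts as a hit. The expectation that O2-C7 would be shorter than C4-C6, however, did not hold.

Distances between different pairs of elements say little side by side, and bond orders are the common measure; the charges are IAO charges and the bond orders are of Wiberg's kind, in the IAO basis, at B3LYP-D3(BJ)/def2-SVP on the data set's geometries. The calculation assigns a bond order of 0.78 for C4-C6 at the transition state and a bond order of 0.22 for O2-C7. Expressed as shares of each bond's change, C4-C6 stands at 78% of its change in bond order, and O2-C7 stands at 23% of its change in bond order. On the two new bonds: the blind forecast that C4-C6 would be further along than O2-C7 at the transition state holds: C4-C6 is further along than O2-C7 at the transition state. For the breaking bond, C4-O2 stands at 49% of its change in bond order at the transition state, and at the transition state, C4-O2 is less advanced than C4-C6. The former double bond of the alkene shows a bond order of 1.14 for C7-C6 at the transition state. Across the ring, the three forming and breaking bonds have made 50% of their change in bond order on average, and this is a central transition state. The unevenness among the bonds is expressed by a synchronicity of 0.72 at the transition state.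

Where does the charge sit in this ring? The calculation places O2 with a charge of -0.69 e at the transition state and C7 with a charge of 0.15 e. On the carbon-carbon side it finds C4 with a charge of 0.31 e and C6 with a charge of -0.31 e.

The energies remain, and a convention is needed for them: what follows is electronic energy at B3LYP-D3/TZVP in the gas phase wherever nothing else is named, with each barrier counted from the separate reactants, each as the data set optimised it on its own. The energies are the RGD1 data set's own, at B3LYP-D3/TZVP; the set assigned the saddle point to this reaction with a trained classifier and reports no path followed from it at a DFT level; bond orders and charges are ours, at B3LYP-D3(BJ)/def2-SVP on the data set's geometries. For the forward direction the calculation gives a barrier of 51.9 kcal/mol in electronic energy at B3LYP-D3/TZVP in the gas phase (above the separate reactants, each as the data set optimised it on its own). On the height: the blind forecast of 45.0 kcal/mol for the barrier in electronic energy at B3LYP-D3/TZVP in the gas phase (above the separate reactants, each as the data set optimised it on its own) came out 6.9 kcal/mol too low. The two sides of the reaction are separated by a reaction energy of -8.3 kcal/mol in electronic energy at B3LYP-D3/TZVP in the gas phase (between the molecules of the two sides, each as the data set optimised it on its own). For the way back the calculation gives a reverse barrier of 60.2 kcal/mol in electronic energy at B3LYP-D3/TZVP in the gas phase (above the product as the data set optimised it on its own).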